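Student: When this open chain closes on itself, which bonds change, and what does its barrier come to?

Tutor: Read the groups off the drawing: in `C=[C:1](/[C:2](C)=[CH:6]\C)[NH:4]N>>C=[C:1]1[C-:2](C)[C@@H:6](C)[N@@H+:4]1N`, C2 and C6 each carry a methyl group, and N4 carries one hydrogen and an amino group. A carbon-nitrogen bond forms and a carbon-carbon double bond becomes a single bond: this step and the other members of its class, steps that start from one molecule, taken from a public data set and computed anew, share this pattern of bonds. The sorting looks at the changing bonds and at which of them share an atom, at nothing beyond in the molecule; the members hold up to 10 non-hydrogen atoms.

Now take the reactant atom by atom. It has two carbon-carbon double bonds, and a single bond joins C1 to C2 between them. One double bond runs from C1 to a methylene end that bears no label. The other runs from C2 to C6, and C6 also carries one hydrogen. N4 is attached to C1. Trace the path from N4 through C1 and C2 to C6: it spans three bonds, so N4 and C6 are the two ends of a short chain.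

In this step, the new bond N4-C6 closes that chain, and C2-C6 drops to a single bond. The product has a four-membered ring of one nitrogen and three carbons. N4 now bears a formal positive charge. C2 bears a formal negative charge next to its methyl group. C6 is now a stereocentre, bonded to N4, C2, its hydrogen and its methyl group.

B3LYP-D3(BJ)/def2-SVP for energies, geometries and harmonic frequencies alike, an ideal gas at 298.15 K and 1 atm; in this class one molecule passes through the saddle point, and barriers count from the minimum at the reactant end of the path. A Gibbs free energy of activation adds to the electronic barrier the changes in zero-point energy, thermal enthalpy and, times minus the temperature, entropy. In free energy the barrier of this step reads 64.2 kcal/mol, in electronic energy 65.5 kcal/mol: they differ by the correction, -1.3 kcal/mol. 77 of this class's steps give a median correction of -1.3 kcal/mol; their middle four fifths span -2.6 kcal/mol to 0.0 kcal/mol; the step told here lies inside that range. To estimate a further step of this class, take 1.3 kcal/mol off its electronic barrier and expect to be within 1.3 kcal/mol, as for at least four in five counted steps. 65.5 kcal/mol less 1.3 kcal/mol leaves 64.2 kcal/mol; computed: 64.2 kcal/mol; the gap, 0.0 kcal/mol, lies inside the margin.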